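`[N-:4]=[N+:5]=[O:7].CCC(=O)/[CH:1]=[CH:3]/C>>CCC(=O)[C@@H:1]1[O:7][N:5]=[N:4][C@H:3]1C`

`[N-:4]=[N+:5]=[O:7].C/[CH:3]=[CH:1]/CC#N>>C[C@H:3]1[N:4]=[N:5][O:7][C@@H:1]1CC#N`

As drawn, from left to right, either reaction is a 1,3-dipolar cycloaddition of nitrous oxide to an alkene.

Both reactions share the same dipole and the same reacting core. Nitrous oxide is a chain of three atoms, N4, N5 and O7, drawn with a formal plus charge on N5 and a formal minus charge on N4. It adds across the carbon-carbon double bond C1-C3 of an open-chain alkene, and C3 carries a methyl group in both members. Two new bonds form: O7-C1 closes at one end of the chain and N4-C3 closes at the other. O7-N5 drops to a single bond, and C1-C3 drops to a single bond. No bond is drawn as breaking, and no atom leaves.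

What differs is the group on C1. In the propanoyl member, C1 carries a ketone carbonyl directly, and that carbonyl carbon carries an ethyl group. In the cyanomethyl member, C1 carries a methylene group, and the cyano group hangs on that methylene. Either way, the changed group sits directly on C1, an atom that gains a bond in the reaction. Both products are rings of five atoms, running C1, O7, N5, N4, C3, with a double bond between the two nitrogens. C3 keeps its methyl group and C1 keeps the changed group.

A barrier means, for both members, the height above the separated molecules; the barriers are given in electronic energy, in the gas phase; two barriers that lie 1.0 kcal/mol or less apart count as too close to call; both levels use one set of geometries, optimised at B3LYP-D3(BJ)/def2-SVP.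

At B3LYP-D3(BJ)/def2-SVP one finds a barrier of 23.8 kcal/mol for the propanoyl member and of 24.8 kcal/mol for the cyanomethyl member: 1.0 kcal/mol apart, and so too close to call.

At ωB97M-V/def2-TZVP, the propanoyl member has a barrier of 29.0 kcal/mol and the cyanomethyl member one of 30.2 kcal/mol; between the two lies a gap of 1.2 kcal/mol, the propanoyl member being the lower.

The barriers move by +5.2 kcal/mol for the propanoyl member and by +5.4 kcal/mol for the cyanomethyl member between B3LYP-D3(BJ)/def2-SVP and ωB97M-V/def2-TZVP; the gap between the two, counted as the cyanomethyl member's barrier less the propanoyl member's, changes from +1.0 kcal/mol to +1.2 kcal/mol, by 0.2 kcal/mol.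

Among 214 counted pairs that 201 reactions of the class form, the sizes of the moves have these medians: 5.4 kcal/mol for a barrier, 0.4 kcal/mol for a gap; for eight of ten gaps the move is 0.9 kcal/mol or less; of the 120 pairs whose gap is called at B3LYP-D3(BJ)/def2-SVP, the order at ωB97M-V/def2-TZVP is the same in 100, the reverse in none and too close to call in 20; this pair is one of those counted.

As for a further pair of this class, carry the gap over from B3LYP-D3(BJ)/def2-SVP to ωB97M-V/def2-TZVP unchanged and allow 0.9 kcal/mol, which covers eight cases of ten; against a gap's 0.4 kcal/mol, a barrier's own median move is 5.4 kcal/mol: twice as much or more; what is counted is what the change of level does to a pair's gap, not the error of either level.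

The gap of this pair moves by 0.2 kcal/mol, which lies within the 0.9 kcal/mol that covers eight cases of ten; too close to call at B3LYP-D3(BJ)/def2-SVP, the pair's order is called at ωB97M-V/def2-TZVP: the propanoyl member has the lower barrier.

How often such an estimate holds was counted on some computed cases of the class; for further cases it may hold less often.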